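Reading the groups off the drawing, reacting atoms labelled: `COC(=O)[C:7]1=[CH:10][C@@H:9]2[C:4](=O)[O:8][C@H:1]1[C:11](OC)=[CH:3]2>>COC(=O)[c:7]1[cH:10][cH:9][cH:3][c:11](OC)[cH:1]1.O=[C:4]=[O:8]`. C7 carries the methyl ester and C11 carries the methoxy group. C4 is the carbonyl carbon of a lactone: it is bonded to C9, to its carbonyl oxygen and to the ring oxygen O8, and O8 is bonded in turn to C1. C1 and C9 are the bridgeheads, each with one hydrogen. Three bridges of two atoms each link them: C7 and C10 joined by a double bond, C11 and C3 joined by a double bond, and O8 and C4 joined by a single bond. So C1 is bonded to the ester-bearing C7, the methoxy-bearing C11 and O8, and C9 is bonded to C10, C3 and C4. Leave the lactone bridge out and what remains is a six-membered carbocycle with two double bonds, running C7, C10, C9, C3, C11, C1 in ring order.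

Now what has to happen to reach the right-hand side. C9-C4 breaks and C1-O8 breaks, which frees the bridge as carbon dioxide, `O=[C:4]=[O:8]`. O8-C4 rises to a double bond. The carbocycle keeps all its carbons and hydrogens: C1, C3, C9 and C10 each carry one hydrogen on both sides of the arrow, so nothing migrates. With the bridgeheads released, C9-C10, C9-C3, C7-C1 and C1-C11 gain double-bond character, and C10-C7 and C3-C11, double as drawn, end up as bonds of a benzene ring, `COC(=O)[c:7]1[cH:10][cH:9][cH:3][c:11](OC)[cH:1]1`. C1 stands between the two substituted carbons, so the ester and the methoxy group end up meta to each other. The question now is how high the barrier to this loss of carbon dioxide is.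

Each number in a solvent rests on single points at the gas-phase geometries, in electronic energy at B3LYP-D3(BJ)/def2-SVP, and is set against the gas phase; the barrier is counted from the minimum at the reactant end of the path; up to 0.5 kcal/mol counts as about the same. For the loss of the bridge the calculation finds a barrier of 15.5 kcal/mol in the gas phase. In the conductor-like model acetonitrile lowers the barrier by 0.7 kcal/mol and toluene lowers it by 0.4 kcal/mol: the second counts as about the same as in the gas phase. In SMD acetonitrile lowers the barrier by 0.7 kcal/mol and toluene lowers it by 0.5 kcal/mol: the second counts as about the same as in the gas phase. Which of the two continuum models is used, the conductor-like one or SMD, moves the barrier by no more than 0.5 kcal/mol for either solvent. Charges are IAO charges. The labelled atoms are the ring carbons C1, C3, C7, C9, C10 and C11, the carbonyl carbon C4 and the ring oxygen O8: C9-C4 and C1-O8 break at them, and O8-C4 and all the bonds of the carbocycle change order. Signs aside, the labelled atoms bear about as much charge at the transition state as at the reactant end of the path. Of every 100 steps computed alike whose labelled atoms bear about as much charge, signs aside, at the transition state, acetonitrile in the conductor-like model lowers the barrier in 47, leaves it about the same in 35 and raises it in 18: this step is one of the 47 with the lower barrier; in SMD acetonitrile lowers this step's barrier.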